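`c1ccc([N+:5](=[CH2:1])[O-:8])cc1.CO[CH:9]=[CH2:3]>>CO[C@H:9]1[CH2:1][N:5](c2ccccc2)[O:8][CH2:3]1`

`c1ccc([N+:5](=[CH2:1])[O-:8])cc1.O=C[CH:9]=[CH2:3]>>O=C[C@H:9]1[CH2:1][N:5](c2ccccc2)[O:8][CH2:3]1`

The two reactions shown share their class: either one, taken from left to right as drawn, is a 1,3-dipolar cycloaddition of a nitrone to an alkene.

Both the methoxy member and the formyl member start from one and the same nitrone: N5 carries the phenyl ring and the positive charge, has a double bond to the methylene carbon C1 and a single bond to O8, which carries the negative charge. On the left-hand side of each reaction this nitrone stands beside a separate alkene, with a terminal methylene carbon C3 double-bonded to C9. On the right-hand side of each stands one neutral molecule, a saturated five-membered ring of C1, N5, O8, C3 and C9. Two bonds are new there: C1-C9 forms, and O8-C3 forms. C1-N5 drops to a single bond, C9-C3 drops to a single bond, and the charges on N5 and O8 are gone. The one changed group sits on C9: a methoxy group in the methoxy member, bonded through its oxygen, and a formyl group in the formyl member, bonded through its carbon. On the left-hand side that group stands directly on an alkene carbon whose bonds change. On the right-hand side it stands on the same atom, now the ring carbon joined to C1 and C3.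

Only the medium changes; the reaction energies stay electronic and at B3LYP-D3(BJ)/def2-SVP; structures are not part of the comparison: reactants and products are the gas-phase ones in both media; two reaction energies within 1.0 kcal/mol of each other are too close to call; otherwise the more negative one is named as the lower; for both members the reaction energy is taken between the separate, relaxed molecules of the two sides, right-hand side less left-hand side. In the gas phase, -31.3 kcal/mol is computed as the reaction energy of the methoxy member, -32.6 kcal/mol as that of the formyl member; the formyl member's reaction energy is the lower of the two, by 1.3 kcal/mol. Taken in a conductor-like polarizable continuum model of acetonitrile, the reaction energy is -29.6 kcal/mol in the methoxy member's case and -29.7 kcal/mol in the formyl member's; with a difference of 0.1 kcal/mol no lower member is named. Run the formyl member's reaction forwards and the methoxy member's backwards, on paper: the energy of that exchange is the formyl member's reaction energy less the methoxy member's. As the medium changes, the methoxy member's reaction energy shifts by +1.7 kcal/mol, the formyl member's by +2.9 kcal/mol: the difference goes from -1.3 kcal/mol to -0.1 kcal/mol, a change of 1.2 kcal/mol. For 286 pairs from 353 reactions of the class, the median shift of a reaction energy is 3.9 kcal/mol in size, the median change of a difference 0.7 kcal/mol; eight in ten differences change by 1.4 kcal/mol or less; 195 pairs can be ranked in the gas phase, and in the conductor-like model of acetonitrile the ranking is unchanged in 161, reversed in none and lost, as too close, in 34; that count includes this pair. Given a further pair from this class, take the difference as it stands in the gas phase and use that value in the conductor-like model of acetonitrile: eight pairs out of ten stay within 1.4 kcal/mol; of the 195 ranked pairs the ranking survives in 161; one reaction energy alone shifts by 3.9 kcal/mol in the median, at least double the 0.7 kcal/mol of a difference; what is measured is the change of medium, not the error of the continuum model. This pair's own difference changes by 1.2 kcal/mol between the two settings, within the rule's 1.4 kcal/mol; the formyl member lies lower in the gas phase, while in the conductor-like model of acetonitrile no lower member can be named.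

How often such an estimate holds was counted on some computed cases of the class; for further cases it may hold less often.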